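Start with what sits where. Partner A is `CC(C)[C:7]#[N+:1][O-:9]`, which bears N1, C7 and O9, and partner B is `C/[CH:3]=[CH:2]/Br`, which bears C2 and C3. In `CC(C)[C:7]#[N+:1][O-:9]` the carbon C7 carries an isopropyl group and is drawn with a triple bond to N1, which has a formal positive charge; O9 hangs on N1 with a formal negative charge. In `C/[CH:3]=[CH:2]/Br` the two alkene carbons each carry one hydrogen and one substituent. C2 has the bromine and C3 has the methyl group, on opposite sides of the double bond. The product `CC(C)[C:7]1=[N:1][O:9][C@@H:3](C)[C@@H:2]1Br` is a five-membered ring.

Bookkeeping from the drawings: C7-C2 forms and O9-C3 forms. C7-N1 drops to a double bond, and C2-C3 drops to a single bond. That puts the dipole carbon on the bromine-bearing carbon and the oxygen on the methyl-bearing carbon.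

What would one say without any numbers? The forecaster reasoned that neither bromine nor methyl polarises the alkene strongly, so it expected both new bonds to be made in one go with only a slight mismatch between them. It thought the carbon end of the dipole has the larger orbital coefficient, and it expected the carbon-carbon contact to be the tighter of the two at the saddle point. The forecaster argued that bromine draws the dipole carbon in, while the methyl group should hold the oxygen back somewhat. For the barrier, the forecaster judged that the isopropyl group and the double substitution of the alkene should each cost something. It also reasoned that counting from the complex should leave part of the entropy cost already paid.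

Now the saddle point, where the reacting atoms form a ring of five. The optimised structure has 2.19 Å for C7-C2 and 2.30 Å for O9-C3 at the transition state. For the carbon-carbon distance, the forecast of 2.20 Å for C7-C2 came out 0.01 Å too long, which counts as a hit. The forecast of 2.35 Å for O9-C3 came out 0.05 Å too long, which counts as a hit.

How far has each bond come? A convention for my later self: charges are IAO charges and bond orders are Wiberg bond orders in the IAO basis, at B3LYP-D3(BJ)/def2-SVP. In those terms, C7-C2 stands at 30% of its change in bond order at the transition state, and O9-C3 stands at 25% of its change in bond order. The blind forecast that C7-C2 would be further along than O9-C3 at the transition state stays open: the calculation does not settle it. As for the place of the saddle point along the path, the transition state is early, and the path has a single stage.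

What does it cost to bend each partner into shape? Energy convention before anything else: unless something else is named, an energy here is a free energy (low modes after Grimme, 1 atm) at ωB97M-V/def2-TZVP on geometries from B3LYP-D3(BJ)/def2-SVP in the gas phase, and a barrier is counted from the complex of the two partners. The split of the electronic barrier goes like this: the 18.8 kcal/mol of electronic energy to distort partner A, the 6.0 kcal/mol of electronic energy to distort partner B and the electronic interaction energy of -16.1 kcal/mol between them add up to the barrier of 8.7 kcal/mol in electronic energy above the separated molecules at B3LYP-D3(BJ)/def2-SVP in the gas phase.

How high is the climb? The calculation gives a barrier of 21.0 kcal/mol in free energy (low modes after Grimme, 1 atm) above the complex of the two partners at ωB97M-V/def2-TZVP//B3LYP-D3(BJ)/def2-SVP in the gas phase. Regarding the height, the blind forecast of 22.0 kcal/mol for the barrier in free energy (low modes after Grimme, 1 atm) above the complex of the two partners at ωB97M-V/def2-TZVP//B3LYP-D3(BJ)/def2-SVP in the gas phase came out 1.0 kcal/mol too high, which counts as a hit. Where the step ends: the ring is reached with a reaction energy in free energy (low modes after Grimme, 1 atm) between the minima at the two ends of the path at ωB97M-V/def2-TZVP//B3LYP-D3(BJ)/def2-SVP in the gas phase that comes to -39.0 kcal/mol.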